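`C/[N:4]=[N+:8](\C)[N-:5]c1c(F)c(F)c(F)c(F)c1F.FC(F)(F)[C:6]#[CH:2]`

The ring in which the bonds change holds five atoms: N4, N8 and N5 of the one molecule, C2 and C6 of the other. In full, the step is `C/[N:4]=[N+:8](\C)[N-:5]c1c(F)c(F)c(F)c(F)c1F.FC(F)(F)[C:6]#[CH:2]>>C[N:4]1[N:8](C)[N:5](c2c(F)c(F)c(F)c(F)c2F)[C:6](C(F)(F)F)=[CH:2]1`. The step drawn here, read from left to right, is a 1,3-dipolar cycloaddition of an azimine to an alkyne.

Read off the drawing, two bonds form, N4-C2 and N5-C6, and these close the ring. N4-N8 drops to a single bond. C2-C6, triple in the alkyne, is a double bond in the ring. The trifluoromethyl group stands on C6, the pentafluorophenyl group on N5, and a methyl group on each of N4 and N8.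

What has to be known before "the barrier" of this step means anything? Which kind of energy is it? Counted from which starting point?

Before any number, the ground is fixed: what follows is electronic energy at ωB97M-V/def2-TZVP on geometries from B3LYP-D3(BJ)/def2-SVP in the gas phase wherever nothing else is named, with each barrier counted from the separated molecules. The calculation gives this step a barrier of 15.3 kcal/mol in electronic energy above the separated molecules at ωB97M-V/def2-TZVP//B3LYP-D3(BJ)/def2-SVP in the gas phase.

What do the zero-point vibrations of the nuclei bring? The step then carries a barrier of 16.2 kcal/mol in electronic energy with zero-point energy above the separated molecules at ωB97M-V/def2-TZVP//B3LYP-D3(BJ)/def2-SVP in the gas phase. Enthalpy is the next kind to check, and here the step has a barrier of 15.9 kcal/mol in enthalpy above the separated molecules at ωB97M-V/def2-TZVP//B3LYP-D3(BJ)/def2-SVP in the gas phase.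

Does either of these answer what a rate asks for? The free energy of activation is the free-energy difference between the saddle point and the starting state, the quantity that enters the rate constant in transition state theory. For this saddle point the computed value is a barrier of 28.8 kcal/mol in free energy (harmonic, 1 atm) above the separated molecules at ωB97M-V/def2-TZVP//B3LYP-D3(BJ)/def2-SVP in the gas phase.

That value rests on choices of its own. How are the low modes treated? A second treatment yields a barrier of 29.8 kcal/mol in free energy (low modes after Grimme, 1 atm) above the separated molecules at ωB97M-V/def2-TZVP//B3LYP-D3(BJ)/def2-SVP in the gas phase. Which standard state is meant? The other standard state brings a barrier of 26.9 kcal/mol in free energy (harmonic, 1 M) above the separated molecules at ωB97M-V/def2-TZVP//B3LYP-D3(BJ)/def2-SVP in the gas phase, and with both choices changed the step has a barrier of 27.9 kcal/mol in free energy (low modes after Grimme, 1 M) above the separated molecules at ωB97M-V/def2-TZVP//B3LYP-D3(BJ)/def2-SVP in the gas phase.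

One question is still open: counted from what? Counted the other way, the step has a barrier of 21.0 kcal/mol in electronic energy above the complex of the two partners at ωB97M-V/def2-TZVP//B3LYP-D3(BJ)/def2-SVP in the gas phase. In free energy the saddle point stands at a barrier of 23.7 kcal/mol in free energy (harmonic, 1 atm) above the complex of the two partners at ωB97M-V/def2-TZVP//B3LYP-D3(BJ)/def2-SVP in the gas phase.

How far apart do the two zeros lie? Counted from the complex of the two partners the barrier in electronic energy at B3LYP-D3(BJ)/def2-SVP in the gas phase is 8.6 kcal/mol higher than counted from the separated molecules. Keep basis-set superposition in mind: with a double-zeta basis, partners that sit close use each other's basis functions, so the complex and the saddle point both come out a few kcal/mol too low relative to the separated molecules.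

Where does the step lead? The step has a reaction energy of -52.1 kcal/mol in electronic energy between the minima at the two ends of the path at B3LYP-D3(BJ)/def2-SVP in the gas phase. It has a reaction energy of -53.0 kcal/mol in electronic energy between the minima at the two ends of the path at ωB97M-V/def2-TZVP//B3LYP-D3(BJ)/def2-SVP in the gas phase.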